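The bonds we have to make run between the two ends of `[CH:2]#[N+:7][NH-:3]` and the two carbons of the triple bond in `Fc1cc(F)cc([C:8]#[CH:5])c1`: C2-C8 and N3-C5. No bond is drawn as breaking. On the board, N7 carries the formal positive charge and N3 the formal negative one, and the five atoms C2, N7, N3, C5 and C8 close into the ring of `Fc1cc(F)cc(-[c:8]2[cH:2][n:7][nH:3][cH:5]2)c1`, where both formal charges are gone.

Now we change one thing. C8 bears a 3,5-difluorophenyl group in this drawing, and in `c1coc([C:8]#[CH:5])n1` it bears an oxazol-2-yl group, with the rest of the reaction untouched. The varied group sits directly on an atom that gains a new bond, and C5, the other carbon of the triple bond, stands next to that atom. What does this swap do to the barrier? How far has each new bond come at the saddle point of each member? And where does each step end?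

We begin with the energies, and the level is ωB97M-V/def2-TZVP//B3LYP-D3(BJ)/def2-SVP in the gas phase, the energies are given in electronic energy and a barrier is counted from the separated molecules, unless something else is named. Turning to the barrier itself, going from the 3,5-difluorophenyl member to the oxazol-2-yl member lowers the barrier in electronic energy above the separated molecules at ωB97M-V/def2-TZVP//B3LYP-D3(BJ)/def2-SVP in the gas phase by 4.2 kcal/mol, from 9.0 kcal/mol to 4.8 kcal/mol.

Next we go to the saddle points. For the progress of each bond, bond orders are Wiberg bond orders in the IAO basis, at B3LYP-D3(BJ)/def2-SVP. The group stands on C8. The bond to take up now is C2-C8, and then N3-C5. Looking at the two members in turn, N3-C5 and C2-C8 are about equally far along at the transition state of the 3,5-difluorophenyl member, and C2-C8 and N3-C5 are about equally far along at the transition state of the oxazol-2-yl member. Side by side, the two members are about the same in the mean share of their change in bond order that the two forming bonds have made, the share of its change in bond order that C2-C8 has made, the share of its change in bond order that N3-C5 has made and the synchronicity, all at the transition state.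

Where on the path do these two saddle points stand? The transition state is early in both members.

We move our chalk to the closed ring at the end of the path, and there the reaction energy in electronic energy between the separate, relaxed molecules of the two sides at ωB97M-V/def2-TZVP//B3LYP-D3(BJ)/def2-SVP in the gas phase for the 3,5-difluorophenyl member, -111.5 kcal/mol, is higher than that for the oxazol-2-yl member, -117.0 kcal/mol.

We finish with the barriers from the method that gave the geometries: the barrier in electronic energy above the separated molecules at B3LYP-D3(BJ)/def2-SVP in the gas phase for the oxazol-2-yl member, 2.4 kcal/mol, is lower than that for the 3,5-difluorophenyl member, 6.5 kcal/mol.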